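`CC(C)[C:9]1=[C:2](C(F)(F)F)[CH2:3][S:4](=O)(=O)[CH2:6]1>>CC(C)[C:9]([C:2](C(F)(F)F)=[CH2:3])=[CH2:6].O=[S:4]=O`

`COC(=O)[C:9]1=[C:2](C(F)(F)F)[CH2:3][S:4](=O)(=O)[CH2:6]1>>COC(=O)[C:9]([C:2](C(F)(F)F)=[CH2:3])=[CH2:6].O=[S:4]=O`

One class holds both reactions shown: taken from left to right as drawn, either one is a cheletropic loss of sulfur dioxide from a 3-sulfolene to a diene.

Both reactions share one skeleton on the left-hand side: a five-membered ring of four carbon atoms and one sulfur atom, with two oxygen atoms on the sulfur. Around the ring the atoms run C9, C2, C3, S4, C6 and back to C9, with a double bond between C9 and C2 and a trifluoromethyl group on C2; C3 and C6 are methylene carbons, each bonded to S4. The left-hand side of each reaction is this single molecule. The right-hand side of each holds two molecules: sulfur dioxide, made up of S4 and its two oxygen atoms, and an open-chain diene with the carbon sequence C3, C2, C9, C6. C3-S4 and C6-S4 break, and the ring is gone. C3-C2 rises to a double bond, C9-C6 rises to a double bond, and C2-C9 drops to a single bond. The one group that is changed stands on C9: an isopropyl group in the isopropyl member, a methoxycarbonyl group in the methoxycarbonyl member. On both sides of the reaction this group is bonded directly to C9, an atom whose own bonds change, as C9 is an end of both C2-C9 and C9-C6. On the left-hand side, C6 lies one bond from C9 and C3 lies two bonds from it. On the right-hand side, C9 is an inner carbon of the diene.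

Lower means more negative or less positive, and a lower member is named only where the two differ by more than 1.0 kcal/mol; the four reaction energies are electronic energies, computed at B3LYP-D3(BJ)/def2-SVP; right-hand side less left-hand side, taken between the separate, relaxed molecules of the two sides: that is either member's reaction energy; reactants and products keep their gas-phase structures, and the solvent model is applied to these in a single-point calculation.

The reaction energies in the gas phase are 10.1 kcal/mol (the isopropyl member) and 6.3 kcal/mol (the methoxycarbonyl member), so that the methoxycarbonyl member lies 3.8 kcal/mol lower.

The isopropyl member has a reaction energy of 12.3 kcal/mol in a conductor-like polarizable continuum model of toluene, the methoxycarbonyl member one of 7.8 kcal/mol: the methoxycarbonyl member is lower in reaction energy by 4.5 kcal/mol.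

The difference, the methoxycarbonyl member's reaction energy less the isopropyl member's, is what a formal exchange would cost or give: the methoxycarbonyl member's reaction forwards together with the isopropyl member's backwards.

Putting the conductor-like model of toluene in place of the gas phase shifts the isopropyl member's reaction energy by +2.2 kcal/mol and the methoxycarbonyl member's by +1.5 kcal/mol; that takes the difference from -3.8 kcal/mol to -4.5 kcal/mol: a change of 0.7 kcal/mol.

The count for this class covers 365 pairs built from 285 reactions: signs aside, the median is 1.7 kcal/mol for a reaction energy's shift and 0.2 kcal/mol for a difference's change, and 0.5 kcal/mol bounds the change in eight pairs out of ten; a lower member can be named in the gas phase in 269 pairs: in the conductor-like model of toluene the same member is lower in 262, the other in none, and the call is too close in 7; that count includes this pair.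

In the case of one more pair from this class, take the difference in the conductor-like model of toluene to be its value in the gas phase: within 0.5 kcal/mol of that value eight times out of ten; the lower member stays the lower in 262 of 269 pairs that can be ranked; single reaction energies are shifted at least twice as much, 1.7 kcal/mol against 0.2 kcal/mol in the median; whether the continuum model is right in itself, these counts do not say.

For this pair the rule is off by 0.7 kcal/mol, a miss outside the 0.5 kcal/mol that covers eight pairs in ten; and the methoxycarbonyl member keeps the lower reaction energy from the gas phase to the conductor-like model of toluene.

How often such an estimate holds was counted on some computed cases of the class; for further cases it may hold less often.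

A basis as small as def2-SVP describes oxidised sulfur poorly. B3LYP-D3(BJ)/def2-SVP puts the gas-phase reaction energies too low: on the same geometries ωB97M-V/def2-TZVP gives +18.8 kcal/mol for the isopropyl member and +14.4 kcal/mol for the methoxycarbonyl member.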